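The first of the two reactions is drawn as `c1ccc([N+:7](=[CH2:9])[O-:2])cc1.OC[C:3]#[CH:6]>>OC[C:3]1=[CH:6][O:2][N:7](c2ccccc2)[CH2:9]1`. The second uses the same nitrone, `[CH2:9]=[N+:7]([O-:2])c1ccccc1`, and takes `[CH:6]#[C:3]CC` as its alkyne in place of `[CH:6]#[C:3]CO`. What sits on the reacting atoms? N7 bears the phenyl ring, C9 is a bare methylene end, and C6 carries a hydrogen. C3 bears the one group that varies: hydroxymethyl in one member, ethyl in the other.

Where does that group stand relative to the bonds that change? Two bonds form, C9-C3 and O2-C6, while C9-N7 drops to a single bond and C3-C6 drops from a triple to a double bond. The product of the first member, `OC[C:3]1=[CH:6][O:2][N:7](c2ccccc2)[CH2:9]1`, has a ring of five atoms holding C3, C6, O2, N7 and C9. The varied group therefore sits directly on an atom that receives a new bond, and that atom is a neighbour of C6.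

What should the swap do? The forecaster reasoned that the ethyl group would do little at C3. The hydroxymethyl group should pull weakly through its oxygen and should trim the barrier a little. The forecaster pictured the hydroxyl hydrogen reaching toward O2 in the transition state. The forecaster argued, mistakenly, that this contact would be open to the separated reactants to a lesser degree; being intermolecular, it is not open to them at all. The forecaster expected the hydroxymethyl member to have the lower barrier by a clear margin, with that contact as the main reason and the inductive pull as a small support.

Unless the sentence names something else, read every energy as electronic energy at ωB97M-V/def2-TZVP on geometries from B3LYP-D3(BJ)/def2-SVP in the gas phase and every barrier as measured from the separated molecules. Now the order of the two barriers. The blind forecast that the hydroxymethyl member would have the lower barrier holds: the barrier in electronic energy above the separated molecules at ωB97M-V/def2-TZVP//B3LYP-D3(BJ)/def2-SVP in the gas phase for the hydroxymethyl member, 9.0 kcal/mol, is lower than that for the ethyl member, 12.1 kcal/mol. The blind forecast of 2.5 kcal/mol for the gap by which the hydroxymethyl member would lie below the other, both barriers taken in electronic energy above the separated molecules at ωB97M-V/def2-TZVP//B3LYP-D3(BJ)/def2-SVP in the gas phase, came out 0.6 kcal/mol too small, which counts as a hit.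

How large is the effect of the group? With the ethyl group on C3 in place of the hydroxymethyl group, the barrier in electronic energy above the separated molecules at ωB97M-V/def2-TZVP//B3LYP-D3(BJ)/def2-SVP in the gas phase of the ethyl member lies 3.1 kcal/mol above that of the hydroxymethyl member.

What do the two saddle points look like? The group stands on C3. The bonds to ask about are C9-C3 and O2-C6. The bond orders are of Wiberg's kind, in the IAO basis, at B3LYP-D3(BJ)/def2-SVP. The two members are about the same in the C9-C3 distance, the O2-C6 distance, the mean share of their change in bond order that the two forming bonds have made and the synchronicity, all at the transition state. Along the path, the transition state is early in both members.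

Where does the step end? The reaction energy in electronic energy between the separate, relaxed molecules of the two sides at ωB97M-V/def2-TZVP//B3LYP-D3(BJ)/def2-SVP in the gas phase for the ethyl member, -51.6 kcal/mol, is higher than that for the hydroxymethyl member, -54.5 kcal/mol.

One further pair of barriers remains. The barrier in electronic energy above the separated molecules at B3LYP-D3(BJ)/def2-SVP in the gas phase for the hydroxymethyl member, 3.1 kcal/mol, is lower than that for the ethyl member, 6.9 kcal/mol.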